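`COC(=O)C[N+:1](=[CH2:5])[O-:7].O=C[CH:2]=[CH2:3]`

Note to self on this step, starting from the drawing. On the left, N1 carries a formal plus charge and holds three groups: O7 with a formal minus charge, the methylene end C5 on a double bond to N1, and a methylene that links on to a methyl ester group. The partner is a three-carbon aldehyde: C2 bears the formyl group, and C3 is the bare methylene end of the alkene.

The reaction as drawn: `COC(=O)C[N+:1](=[CH2:5])[O-:7].O=C[CH:2]=[CH2:3]>>COC(=O)C[N:1]1[CH2:5][CH2:3][C@H:2](C=O)[O:7]1`

As drawn, from left to right, this step is a 1,3-dipolar cycloaddition of a nitrone to an alkene.

Reading the right side: C5-C3 forms and O7-C2 forms. Walking round the new five-membered ring gives N1, C5, C3, C2, O7 and back to N1, with N1 and O7 still neighbours. C5-N1 drops to a single bond. C3-C2 drops to a single bond. Both formal charges are gone on the right, the ester arm is still on N1, and the formyl group is still on C2, which is now a stereocentre. This transition state is endo, with the formyl group as reference group, and s-cis.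

Now the path, and the conventions for its numbers. Here the level is B3LYP-D3(BJ)/def2-SVP in the gas phase, energies are told in electronic energy and a barrier is measured from the complex of the two partners, save where something else is named. The bond orders are of Wiberg's kind, in the IAO basis.

The two gaps to watch are C5-C3 and O7-C2. 1% into the stretch of the path in which the bonds change, the electronic energy at B3LYP-D3(BJ)/def2-SVP in the gas phase stands at 1.7 kcal/mol above the complex of the two partners; C5-C3 is 2.61 Å long (bond order 0.10), O7-C2 is 2.60 Å long (0.06).

Where on the path does the transition state lie? 36% of the stretch of the path in which the bonds change lies before the transition state.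

And how far have the bond changes come there? Judged by how far the bond changes have come at the transition state, 33% on average (under 40% early, over 60% late), the transition state is early; the per cent of the stretch says where it lies on the way, which is another measure.

Which of the two new bonds has come further at that saddle point? At the transition state, O7-C2 is less advanced than C5-C3.

How high is the saddle point? The calculation gives a barrier that comes to 6.9 kcal/mol in electronic energy above the complex of the two partners at B3LYP-D3(BJ)/def2-SVP in the gas phase. Beside it stands a barrier that comes to 11.2 kcal/mol in electronic energy above the complex of the two partners at ωB97M-V/def2-TZVP//B3LYP-D3(BJ)/def2-SVP in the gas phase.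

The path runs in one stage.

Do the two new bonds change together or one after the other? Along the path O7-C2 lags behind C5-C3.

Where along the stretch does each of them reach the midpoint of its change? C5-C3 has made half of its change by 38% of the stretch of the path in which the bonds change, and O7-C2 has made half of its change by 69% of that stretch.

Back to the gaps C5-C3 and O7-C2 for one more reading. 77% into the stretch of the path in which the bonds change, the electronic energy at B3LYP-D3(BJ)/def2-SVP in the gas phase stands at 4.3 kcal/mol below the complex of the two partners; C5-C3 is 1.60 Å long (bond order 0.91), O7-C2 is 1.91 Å long (0.57).

The path goes on beyond the point at 77% of that stretch: the energy there is still 17.1 kcal/mol above the minimum at the product end of the path. The whole step comes out with a reaction energy that comes to -21.4 kcal/mol in electronic energy between the minima at the two ends of the path at B3LYP-D3(BJ)/def2-SVP in the gas phase.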